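`C[CH:4]=[O:2].C[O:6][C:7]#N`

What has to be made and what has to be broken here? Two bonds must form, C4-O6 and O2-C7, and one must break, O6-C7. The drawn structures settle that much. The aldehyde `C[CH:4]=[O:2]` brings C4 and O2, joined by a double bond. The second molecule, `C[O:6][C:7]#N`, brings the methoxy oxygen O6 and the cyano carbon C7, joined by a single bond. In the product `C[O:6][CH:4](C)[O:2][C:7]#N` the methoxy oxygen sits on C4 and the cyano group hangs on O2, so the carbonyl group has been inserted between O6 and C7. C4-O2 drops to a single bond. The four reacting atoms, C4, O2, C7 and O6, make a ring of four atoms at the transition state.

The drawings leave several things open. Do the two new bonds change together or one after the other? Where on the path does the transition state lie? How high is the barrier?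

Nothing of this can be weighed until the measures are fixed. For the bonds, the bond orders are of Wiberg's kind, in the IAO basis and the charges are IAO charges. For the energies, unless something else is named, an energy here is an electronic energy at B3LYP-D3(BJ)/def2-SVP in the gas phase, and a barrier is counted from the complex of the two partners.

What is there to look at on the way up? The two contacts across the ring, and the link between the methoxy oxygen and the cyano carbon that is to be given up. The calculation finds that 24% into the stretch of the path in which the bonds change, the electronic energy at B3LYP-D3(BJ)/def2-SVP in the gas phase stands at 40.0 kcal/mol above the complex of the two partners; C4-O6 is 2.00 Å long (bond order 0.15), O2-C7 is 1.95 Å long (0.17), O6-C7 is 1.34 Å long (1.04).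

A sceptic now asks whether either new bond runs on its own. On this question, along the path C4-O6 and O2-C7 change together. The same question can be put at the top of the path, where at the transition state, C4-O6 and O2-C7 are about equally far along.

And where is that top? In the computed path, the transition state comes at 49% of the stretch of the path in which the bonds change.

How much does it cost to get there? The climb comes out as a 56.5 kcal/mol barrier in electronic energy above the complex of the two partners at B3LYP-D3(BJ)/def2-SVP in the gas phase. Does the value depend on the method that produced the geometry? A second evaluation on the same structures yields a 56.6 kcal/mol barrier in electronic energy above the complex of the two partners at ωB97M-V/def2-TZVP//B3LYP-D3(BJ)/def2-SVP in the gas phase.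

What remains is the product end. There the things to inspect are the same three: the two bonds of the new acetal carbon and cyanate oxygen, and the old link between O6 and C7. On the far side of the path, 98% into the stretch of the path in which the bonds change, the electronic energy at B3LYP-D3(BJ)/def2-SVP in the gas phase stands at 11.6 kcal/mol above the complex of the two partners; C4-O6 is 1.39 Å long (bond order 0.99), O2-C7 is 1.31 Å long (1.13), O6-C7 is 2.07 Å long (0.07).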